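Which bonds have to be made and which broken? Read them off the drawing, `[CH2:8]=[O+:6][O-:7].Fc1cccc([CH:5]=[CH2:9])c1>>Fc1cccc([C@H:5]2[O:7][O:6][CH2:8][CH2:9]2)c1`: C8-C9 forms and O7-C5 forms. As drawn, from left to right, this step is a 1,3-dipolar cycloaddition of a carbonyl oxide to an alkene. What are the two molecules on the left? You have a carbonyl oxide with a methylene end, C8, joined to O6, which carries the positive charge, and O6 is joined to O7, which carries the negative charge. Its partner is a styrene: a vinyl group, C5 and C9, on a benzene ring with a fluorine meta to it. What do you find on the right? One molecule, a cyclic peroxide, whose five-membered ring runs C5, O7, O6, C8, C9. Neither oxygen carries a formal charge there. Does the drawing part any two atoms completely? No. C8-O6 drops to a single bond, and C9-C5 drops to a single bond. What sits at the reacting atoms? C8 and C9 each carry two hydrogens. C5 carries one hydrogen and the fluorinated benzene ring, and the product is drawn with C5 as a stereocentre of specified configuration. Electronic energies in the gas phase are used throughout; by reaction energy is meant the difference between the separate, relaxed molecules of the two sides; the geometries come from B3LYP-D3(BJ)/def2-SVP and stay the same at both levels. The reaction energy of this step is -65.9 kcal/mol at B3LYP-D3(BJ)/def2-SVP, -59.1 kcal/mol at B3LYP-D3(BJ)/def2-TZVP: the reaction energy shifts by +6.8 kcal/mol. Within the class, over 241 counted steps, shifts run from +6.5 kcal/mol to +8.1 kcal/mol in eight cases of ten, with a median of +7.1 kcal/mol; this step is among those counted and lies inside that span. As to a further step of the class, add 7.1 kcal/mol to the value at B3LYP-D3(BJ)/def2-SVP, and the result estimates its reaction energy at B3LYP-D3(BJ)/def2-TZVP, allowing 1.0 kcal/mol, that span's farthest reach from its median; what the margin covers is the shift's spread among the counted steps, not the error of either level. Worked on this step, -65.9 kcal/mol plus 7.1 kcal/mol makes -58.8 kcal/mol; at B3LYP-D3(BJ)/def2-TZVP the calculation gives -59.1 kcal/mol, 0.3 kcal/mol away, inside the margin. With the geometries unchanged, a better level, ωB97M-V/def2-TZVP, gives this step a reaction energy of -70.3 kcal/mol.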